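Drawn as `C=C[N:6](C)[CH2:8][N:5](C)[CH3:2]>>C[N:5]=[CH2:8].C=C[N:6](C)[CH3:2]`, the reactant is one open-chain molecule in which the methylene carbon C8 stands between two tertiary amine nitrogens, N5 and N6. In this step a carbon-nitrogen bond forms, two carbon-nitrogen bonds break and a carbon-nitrogen single bond becomes a double bond; the steps of its class, steps that start from one molecule, taken from a public data set and computed anew, all share this pattern of bonds between the same elements. The sorting looks at the changing bonds and at which of them share an atom, at nothing beyond in the molecule; the members hold up to 10 non-hydrogen atoms. N6 carries a vinyl group and a methyl group besides C8. The carbon-carbon double bond of that vinyl group lies next to N6, one of the reacting atoms. N5 carries two methyl groups besides C8, and one of these, C2, is a reacting atom. C8 bears two hydrogens beyond the two nitrogens. C2-N5 breaks, and the methyl group C2 leaves N5. C2-N6 forms, and that same methyl group now stands on N6. C8-N6 breaks, which parts the methylene carbon from N6. C8-N5 rises to a double bond. At the saddle point C2, N5, C8 and N6 form a ring of four atoms. One molecule gives two: the imine `[CH2:8]=[N:5]C`, whose new double bond joins N5, now bearing one methyl group, to the methylene end C8, and the vinyl amine `C=C[N:6](C)[CH3:2]`, where N6 now bears C2 in the place of C8. Both barriers are electronic energies in the gas phase, counted from the minimum at the reactant end of the path, on geometries from B3LYP-D3(BJ)/def2-SVP. The barrier of this step: 95.2 kcal/mol at B3LYP/def2-SVP; 93.9 kcal/mol at B3LYP-D3(BJ)/def2-SVP; the move, -1.3 kcal/mol. Over 162 steps of the class, computed alike, that change has a median of -0.7 kcal/mol; its middle eight tenths run from -1.6 kcal/mol to +0.2 kcal/mol: this step lies inside that span. A median move of -0.7 kcal/mol is less than the scatter around it: the allowance counts for more than the median; what carries over to a next step computed alike is the barrier at B3LYP/def2-SVP plus the class's median, with an allowance of 0.9 kcal/mol, as an estimate of the barrier at B3LYP-D3(BJ)/def2-SVP: the sum lay that near in eight of ten or more of the steps counted. This step's own barriers, 95.2 kcal/mol at B3LYP/def2-SVP and 93.9 kcal/mol at B3LYP-D3(BJ)/def2-SVP, differ by 1.3 kcal/mol; adding the median gives 94.5 kcal/mol and leaves 0.6 kcal/mol: within the allowance. This step belongs to the 162 steps counted.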